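Let us put the step on the board and stand back from it for a moment: `CC(=O)[C:1]#[N+:5][N-:4]C.C[Si](C)(C)[C:8]#[CH:2]>>CC(=O)[c:1]1[n:5][n:4](C)[cH:2][c:8]1[Si](C)(C)C`. The forecaster pictured C1 and N4 closing onto C8 and C2 in one transition state with two partial bonds. The step drawn here, read from left to right, is a 1,3-dipolar cycloaddition of a nitrile imine to an alkyne. Partner A is `C[N-:4][N+:5]#[C:1]C(C)=O`, which bears C1, N4 and N5, and partner B is `[CH:2]#[C:8][Si](C)(C)C`, which bears C2 and C8.

We read the drawing first. C1 carries the acetyl group and is triply bonded to N5, the atom with the formal plus charge. N5 is joined to N4, which has the formal minus charge and a methyl group. In partner B, C8 and C2 share the triple bond; C8 bears the trimethylsilyl group and C2 bears a hydrogen. Two bonds form, C1-C8 and N4-C2. Closing them gives a ring of five atoms: C1, N5, N4, C2 and C8.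

Now we follow the forecaster through three questions: the height of the barrier, the lengths of the new bonds and the place of the transition state on the path.

We take the barrier first. The forecaster reasoned that the acetyl group on C1 should pull the frontier orbital of partner A down. It expected partner A to act as the electron acceptor and the silylated partner B as the donor. The forecaster reasoned that a penalty in free energy should come on top of the electronic barrier, since two separate molecules would have to gather into one ordered transition state. The forecaster inferred a figure for the barrier from these two items.

On to the lengths. The forecaster reasoned that the carbon end of partner A should be the more reactive terminus, so that C1-C8 should run ahead and be the shorter contact. It expected the trimethylsilyl group on C8 to push back somewhat, and it reasoned that the inequality between the two bonds should stay moderate.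

For the place on the path, the forecaster reasoned that both distances should stay far from the final ring bond lengths. It expected both partners to be only slightly bent at that point, and it expected the step to release a great deal of free energy as the ring closes. The forecaster concluded that the transition state should lie toward the start of the path.

Now we turn to the calculation. Before we write any energy, we fix our ground: what follows is free energy (harmonic, 1 M) at M06-2X/def2-TZVP on geometries from B3LYP-D3(BJ)/def2-SVP in the gas phase, with each barrier counted from the separated molecules, wherever nothing else is named. We begin with the two sides of the reaction, and between them the calculation finds a -90.8 kcal/mol reaction energy in free energy (harmonic, 1 M) between the separate, relaxed molecules of the two sides at M06-2X/def2-TZVP//B3LYP-D3(BJ)/def2-SVP in the gas phase.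

For the pass between them we write down a barrier of 19.2 kcal/mol in free energy (harmonic, 1 M) above the separated molecules at M06-2X/def2-TZVP//B3LYP-D3(BJ)/def2-SVP in the gas phase. The blind forecast of 21.0 kcal/mol for the barrier in free energy (harmonic, 1 M) above the separated molecules at M06-2X/def2-TZVP//B3LYP-D3(BJ)/def2-SVP in the gas phase lies 1.8 kcal/mol over the calculated value and counts as a hit.

What lies along the way? The path runs in one stage.

We look at the saddle point itself, one new contact at a time. The optimised structure has a C1-C8 distance of 2.40 Å at the transition state. The forecast of 2.25 Å for C1-C8 is 0.15 Å shorter than the calculated value and counts as a hit.

The second contact comes in at an N4-C2 distance of 2.46 Å. The forecast of 2.45 Å for N4-C2 is 0.01 Å shorter than the calculated value and counts as a hit.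

At the other end of the path the ring has a C1-C8 distance of 1.43 Å at the product end of the path and an N4-C2 distance of 1.37 Å.

Distances are one ruler, and we want a second one, so we fix its terms: the charges are IAO charges and the bond orders are of Wiberg's kind, in the IAO basis, at B3LYP-D3(BJ)/def2-SVP. The two new bonds stand at C1-C8 with a bond order of 0.20 at the transition state and N4-C2 with a bond order of 0.16. Among the bonds already present, we write N5-N4 with a bond order of 1.54, C1-N5 with a bond order of 1.98 and C8-C2 with a bond order of 2.69.

We can now express the new bonds as progress. C1-C8 stands at 16% of its change in bond order, and N4-C2 stands at 12% of its change in bond order. C1-C8 and N4-C2 are about equally far along at the transition state. The two forming bonds have made 14% of their change in bond order on average at the transition state.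

That brings us to the third question on the board. The blind forecast that the transition state would be early holds: this is an early transition state.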